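How far along its path does the saddle point lie when trimethylsilyl diazomethane meets methylcyclopropene, and does that go with other steps of its kind?

Let us begin with the drawing and with what sits on the reacting atoms: `C[Si](C)(C)[CH:6]=[N+:5]=[N-:3].C[C:2]1=[CH:9]C1>>C[Si](C)(C)[C@H:6]1[N:5]=[N:3][C@@:2]2(C)C[C@@H:9]12`

Look at the diazo molecule. A trimethylsilyl group sits directly on C6, and beside it C6 carries one hydrogen. C6 is joined by a double bond to N5, which bears a formal plus charge, and N5 is joined by a double bond to the end atom N3, which bears a formal minus charge. Neither nitrogen carries any group.

Now look at the partner, a cyclopropene. Its three-membered ring holds the double bond C9-C2 and one methylene carbon, which is bonded to both of these atoms. A methyl group sits on C2, and C9 carries one hydrogen. The two alkene carbons are therefore different: the methyl group marks one, the hydrogen the other.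

The step drawn here, read from left to right, is a 1,3-dipolar cycloaddition of a diazo compound to an alkene.

Take the atoms one pair at a time. Two bonds form. The new bond C6-C9 joins the carbon bearing the silyl group to the alkene carbon bearing the hydrogen. The new bond N3-C2 joins the end nitrogen to the alkene carbon bearing the methyl group. C6-N5 drops to a single bond, and C9-C2 drops to a single bond. No bond breaks in this step. N5 and N3 are joined by a double bond in the drawn product, as they are in the drawn diazo molecule, and the formal charges are gone.

The product has a five-membered ring of C6, N5, N3, C2 and C9. The three-membered ring is still there, and it shares C2 and C9 with the new ring. The groups stay where they were: the silyl group and a hydrogen on C6, the methyl group on C2, a hydrogen on C9.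

At the saddle point the reacting atoms form a ring of five atoms. A path was followed from that saddle point down to both ends.

Energies are electronic, at B3LYP-D3(BJ)/def2-SVP in the gas phase, counted from the complex of the two partners; how far a bond has come means the share made of its change in Wiberg bond order between the path's two ends. The barrier comes to 14.7 kcal/mol, the reaction energy to -46.2 kcal/mol. The saddle point in numbers: C6-C9 2.27 Å (bond order 0.31) and N3-C2 2.35 Å (bond order 0.24). On the mean the two forming bonds have come 27% of their way at the saddle point; the 657 steps of its class computed alike show a median of 34%, eight of ten between 27% and 39%: this step lies at the lower edge of that span, within a point of its end. Cut in two at their median reaction energy, -23.3 kcal/mol, these steps part so: the more downhill half has its saddle points at a median of 32%, the other half at 37%: in this class the bonds have come less far at the saddle points of the more downhill steps; this step is of the more downhill half. Beside two other classes computed alike, from the most downhill on, each with its median reaction energy and the median of how far the bonds have come at its saddle points: an allylboration of an aldehyde, 67 steps: -36.4 kcal/mol, 38%; this step's class, 657 steps: -23.3 kcal/mol, 34%; a 1,5-electrocyclisation of a vinyldiazo compound to a 3H-pyrazole, 58 steps: -2.4 kcal/mol, 41%. In this step's class the bonds have come within 7 points of the class's median in eight of ten or more of the steps: so much to allow for on a next step of the class; less far the more downhill that next step is. At the more reliable ωB97M-V/def2-TZVP the median reaction energy for this step's class would be about -31 kcal/mol in place of -23.3 kcal/mol. At ωB97M-V/def2-TZVP the median reaction energy for the 1,5-electrocyclisation of a vinyldiazo compound to a 3H-pyrazole would be about -9 kcal/mol in place of -2.4 kcal/mol.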